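`[cH:1]1[cH:7][n:8][n:9][cH:3][n:5]1.[CH2:10]=[CH2:11]>>[CH:1]1=[N:5][C@@H:3]2[N:9]=[N:8][C@H:7]1[CH2:10][CH2:11]2`

`[cH:1]1[cH:7][n:8][n:9][cH:3][n:5]1.CC(=O)N[CH:11]=[CH2:10]>>CC(=O)N[C@H:11]1[C@@H:3]2[N:9]=[N:8][C@@H:7]([CH:1]=[N:5]2)[CH2:10]1`

Read from left to right, both reactions drawn here are of one class: each is a Diels-Alder reaction of an azine with an alkene or allene.

The single change between the two structures is the group on C11 of the alkene: a hydrogen atom in the hydrogen member, an acetamido group in the acetamido member. The group is attached through its nitrogen directly to C11, an atom that gains a bond in the reaction, and C10 is a methylene carbon in both members. The hydrogen member's alkene is ethene; the acetamido member's is ethene bearing the acetamido group. The azine is the same in both: a six-membered ring of the carbons C1, C3 and C7 and the nitrogens N5, N8 and N9, with N8 and N9 neighbours and C3 between N9 and N5. C3 and C7 face each other across this ring. In both members C7-C10 and C3-C11 form, and no bond breaks as drawn. In the same step C10-C11 drops to a single bond, while N8-N9 and C1-N5 each rise to a double bond. Each product is a bicycle with C3 and C7 as bridgeheads, joined by three bridges of two atoms: C10 and C11, N8 and N9, C1 and N5. In the acetamido member's product, the group stands on C11, next to the bridgehead C3.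

The energies at both levels rest on the geometries optimised at B3LYP-D3(BJ)/def2-SVP; all barriers here are electronic energies in the gas phase; a gap is called only where it is larger than 1.0 kcal/mol; the zero of both barriers is the separated molecules.

At B3LYP-D3(BJ)/def2-SVP, the hydrogen member has a barrier of 14.9 kcal/mol and the acetamido member one of 16.4 kcal/mol, a gap of 1.5 kcal/mol with the hydrogen member as the lower.

The hydrogen member comes to a barrier of 17.8 kcal/mol at B3LYP-D3(BJ)/def2-TZVP, the acetamido member to one of 20.3 kcal/mol; the hydrogen member's is the lower by 2.5 kcal/mol.

With the change of level the hydrogen member's barrier moves by +2.9 kcal/mol and the acetamido member's by +3.9 kcal/mol; taken as the acetamido member's barrier less the hydrogen member's, the gap is +1.5 kcal/mol at B3LYP-D3(BJ)/def2-SVP and +2.5 kcal/mol at B3LYP-D3(BJ)/def2-TZVP, a move of 1.0 kcal/mol.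

Taking the counted pairs of the class together, 319 pairs of 277 reactions, a gap moves by 0.7 kcal/mol in the median where a barrier moves by 4.3 kcal/mol (sizes alone), and by 1.4 kcal/mol or less in eight pairs of ten; 193 of the pairs have a gap that is called at B3LYP-D3(BJ)/def2-SVP: at B3LYP-D3(BJ)/def2-TZVP the order is kept in 151 of these, turned round in none and too close to call in 42; the class's count takes in this pair too.

Should a further pair of this class come up, the gap at B3LYP-D3(BJ)/def2-SVP carries over to B3LYP-D3(BJ)/def2-TZVP as it is, within 1.4 kcal/mol in eight cases of ten; against a gap's 0.7 kcal/mol, a barrier's own median move is 4.3 kcal/mol: twice as much or more; none of these numbers says how accurate either level is.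

The gap of this pair moves by 1.0 kcal/mol, which lies within the 1.4 kcal/mol that covers eight cases of ten; the order of the two holds, with the hydrogen member the lower at B3LYP-D3(BJ)/def2-SVP as at B3LYP-D3(BJ)/def2-TZVP.

How often such an estimate holds was counted on some computed cases of the class; for further cases it may hold less often.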